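Notes to self, for later. Bonds to make in `COC[C:3]#[N+:7][S-:9].Fc1cccc([CH:1]=[O:8])c1>>COC[C:3]1=[N:7][S:9][O:8][C@@H:1]1c1cccc(F)c1`: C3-C1 and S9-O8 form, and nothing is drawn as breaking outright. C1-O8 drops to a single bond. C3-N7 is drawn triple on the left side and double on the right. Getting my bearings in the structures: C3 carries the methoxymethyl group and is bonded to N7, and N7 is bonded to S9, with a formal plus charge on N7 and a formal minus charge on S9. C1 is the aldehyde carbon, it carries the fluorophenyl ring, and O8 is its oxygen. The product is a five-membered ring running C3, N7, S9, O8, C1 and back to C3, drawn with no formal charges. As drawn, from left to right, this step is a 1,3-dipolar cycloaddition of a nitrile sulfide to a carbonyl group. This way round is one of two ways in which these two partners could add; calculation alone does not settle which way such partners take in an experiment.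

The saddle point and the minima on both sides were optimised at B3LYP-D3(BJ)/def2-SVP. Every other level here is a single point on those geometries: B3LYP-D3(BJ)/6-31G(d), M06-2X/6-31G(d) and M06-2X/6-311+G(d,p). How high is the barrier at the geometry's own level? How far does each single point differ from it? And what does each level give for the reaction energy? Convention for these notes: unless something else is named, an energy here is an electronic energy at B3LYP-D3(BJ)/def2-SVP in the gas phase and a barrier is counted from the separated molecules.

Shifts come now, the barriers themselves behind them. For the first of the single points, in electronic energy in the gas phase, the change from B3LYP-D3(BJ)/def2-SVP to B3LYP-D3(BJ)/6-31G(d)//B3LYP-D3(BJ)/def2-SVP moves the barrier, counted from the separated molecules, by 0.6 kcal/mol: the two values count as about the same. The other two single points share one functional and differ in basis set. For the one that shares its basis set with the first single point, in electronic energy in the gas phase, the change from B3LYP-D3(BJ)/def2-SVP to M06-2X/6-31G(d)//B3LYP-D3(BJ)/def2-SVP raises the barrier, counted from the separated molecules, by 4.7 kcal/mol. For the remaining one, in electronic energy in the gas phase, the change from B3LYP-D3(BJ)/def2-SVP to M06-2X/6-311+G(d,p)//B3LYP-D3(BJ)/def2-SVP raises the barrier, counted from the separated molecules, by 4.8 kcal/mol.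

Now the barriers, in the same order of levels. The saddle point comes out with a barrier of 11.6 kcal/mol above the separated molecules, in electronic energy at B3LYP-D3(BJ)/def2-SVP in the gas phase. The first single point on it gives a barrier of 12.2 kcal/mol above the separated molecules, in electronic energy at B3LYP-D3(BJ)/6-31G(d)//B3LYP-D3(BJ)/def2-SVP in the gas phase. The second gives a barrier of 16.3 kcal/mol above the separated molecules, in electronic energy at M06-2X/6-31G(d)//B3LYP-D3(BJ)/def2-SVP in the gas phase. The third gives a barrier of 16.4 kcal/mol above the separated molecules, in electronic energy at M06-2X/6-311+G(d,p)//B3LYP-D3(BJ)/def2-SVP in the gas phase.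

Then the other end of the step: `COCC1=NSO[C@@H]1c1cccc(F)c1` against the separated `COCC#[N+][S-]` and `O=Cc1cccc(F)c1`. Those minima give a reaction energy of -15.7 kcal/mol between the separate, relaxed molecules of the two sides, in electronic energy at B3LYP-D3(BJ)/def2-SVP in the gas phase. The first single point returns a reaction energy of -16.0 kcal/mol between the separate, relaxed molecules of the two sides, in electronic energy at B3LYP-D3(BJ)/6-31G(d)//B3LYP-D3(BJ)/def2-SVP in the gas phase. The second returns a reaction energy of -21.3 kcal/mol between the separate, relaxed molecules of the two sides, in electronic energy at M06-2X/6-31G(d)//B3LYP-D3(BJ)/def2-SVP in the gas phase. The third returns a reaction energy of -18.3 kcal/mol between the separate, relaxed molecules of the two sides, in electronic energy at M06-2X/6-311+G(d,p)//B3LYP-D3(BJ)/def2-SVP in the gas phase.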